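`F/[CH:8]=[CH:4]/[CH:9]=[CH2:2].O=C1C=CC(=O)[CH:6]=[C:5]1Cl`

The bonds of this step change within a ring of six reacting atoms: C2, C9, C4 and C8 of the diene `C=C/C=C/F`, and C5 and C6 of the chloro-substituted quinone `O=C1C=CC(=O)C(Cl)=C1`. In labelled form the reaction is `F/[CH:8]=[CH:4]/[CH:9]=[CH2:2].O=C1C=CC(=O)[CH:6]=[C:5]1Cl>>O=C1C=CC(=O)[C@H:6]2[C@@H:8](F)[CH:4]=[CH:9][CH2:2][C@@:5]12Cl`. Two bonds form, C2-C5 and C8-C6. Within the diene, C9-C4 rises to a double bond, while C2-C9 drops to a single bond and C4-C8 drops to a single bond. In the quinone, C5-C6 drops to a single bond. The fluorine stands on C8 and the chlorine on C5, and the product `O=C1C=CC(=O)[C@]2(Cl)CC=C[C@H](F)[C@H]12` carries two fused six-membered rings. The arrangement at the saddle point is endo.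

How high is the barrier of this one saddle point, and from where is it counted? What does a change of level or of medium do to the number? A convention has to be fixed at this point: barriers are counted from the separated molecules; unless something else is named they are given in electronic energy, in the gas phase, at ωB97M-V/def2-TZVP//B3LYP-D3(BJ)/def2-SVP. On that convention the calculation gives a 15.6 kcal/mol barrier in electronic energy above the separated molecules at ωB97M-V/def2-TZVP//B3LYP-D3(BJ)/def2-SVP in the gas phase.

The starting point of the count is the next matter to look at. The two partners form a complex on their approach, and the same saddle point then shows an 18.1 kcal/mol barrier in electronic energy above the complex of the two partners at ωB97M-V/def2-TZVP//B3LYP-D3(BJ)/def2-SVP in the gas phase. At the level of the geometries themselves, counted from the complex of the two partners the barrier in electronic energy at B3LYP-D3(BJ)/def2-SVP in the gas phase is 5.6 kcal/mol higher than counted from the separated molecules. One caution: in a basis of this size each partner borrows the other's basis functions once the two are close, which lowers the complex and the transition state by a few kcal/mol against the separated molecules (basis-set superposition).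

The level of theory comes next. In one view, keeping the structures of the saddle point and of the minima on both sides as B3LYP-D3(BJ)/def2-SVP gave them, the barrier in electronic energy above the separated molecules in the gas phase is 8.8 kcal/mol at B3LYP-D3(BJ)/def2-SVP, 8.5 kcal/mol at B3LYP-D3(BJ)/6-31G(d), 12.2 kcal/mol at M06-2X/6-311+G(d,p), 10.9 kcal/mol at M06-2X/6-31G(d) and 15.6 kcal/mol at ωB97M-V/def2-TZVP. Set against the geometry's own level, going from B3LYP-D3(BJ)/def2-SVP to B3LYP-D3(BJ)/6-31G(d)//B3LYP-D3(BJ)/def2-SVP, in electronic energy in the gas phase, moves the barrier, counted from the separated molecules, by 0.3 kcal/mol, which counts as about the same. With the other functional in its two basis sets, going from B3LYP-D3(BJ)/def2-SVP to M06-2X/6-31G(d)//B3LYP-D3(BJ)/def2-SVP, in electronic energy in the gas phase, raises the barrier, counted from the separated molecules, by 2.1 kcal/mol, and going from B3LYP-D3(BJ)/def2-SVP to M06-2X/6-311+G(d,p)//B3LYP-D3(BJ)/def2-SVP, in electronic energy in the gas phase, raises the barrier, counted from the separated molecules, by 3.4 kcal/mol.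

The medium is treated through continuum models of two solvents. For toluene, going from the gas phase to a conductor-like polarizable continuum model of toluene at B3LYP-D3(BJ)/def2-SVP, in electronic energy, moves the barrier, counted from the separated molecules, by 1.0 kcal/mol, which counts as about the same, and going from the gas phase to the SMD (solvation model based on density) continuum model of toluene at B3LYP-D3(BJ)/def2-SVP, in electronic energy, moves the barrier, counted from the separated molecules, by 0.1 kcal/mol, which counts as about the same. For acetonitrile, going from the gas phase to a conductor-like polarizable continuum model of acetonitrile at B3LYP-D3(BJ)/def2-SVP, in electronic energy, lowers the barrier, counted from the separated molecules, by 1.9 kcal/mol, and going from the gas phase to the SMD (solvation model based on density) continuum model of acetonitrile at B3LYP-D3(BJ)/def2-SVP, in electronic energy, lowers the barrier, counted from the separated molecules, by 1.7 kcal/mol.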